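`c1(O)[c:7]([C:1](=[O:6])[N:4]([CH3:5])[c:2]2[cH:3]cccn2)c(n(c2ccc(SC)cc21)C)=O`

Start with the neighbours of the amide. C1 carries the carbonyl oxygen O6 and hangs from C7, a ring carbon of a quinolone core, which stands between a carbon bearing a hydroxyl and the lactam carbonyl. N4 carries the methyl C5 and, through C2, a pyridine ring whose ring nitrogen sits beside C2, with C3 on the other side. Here is the molecule with its labels:

`c1(O)[c:7]([C:1](=[O:6])[N:4]([CH3:5])[c:2]2[cH:3]cccn2)c(n(c2ccc(SC)cc21)C)=O`

The moving part is the bond C1-N4. No bond forms or breaks: this is a turn around the bond from carbon to nitrogen of an N-aryl amide. The turn swings the pyridine ring and the methyl around that bond, past O6 and the quinolone core. The energies and coordinates were produced by OrbMol v2 (a neural network potential).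

The forecaster took C1-N4 as an amide bond whose partial double-bond character set the barrier, and judged that several features weakened it. It reasoned that the electron-poor pyridine ring on C2 shared the nitrogen lone pair, and that the electron-rich, enol-like C7 donated into the carbonyl and competed with N4. It also saw crowding around C7, between the hydroxyl and the lactam carbonyl, and thought this strained the amide plane, with the strain partly relieved at the transition state. Working the other way, it weighed the hydrogen bond from the hydroxyl to O6, which polarised the carbonyl, but judged that this bond survived the rotation and raised the barrier only modestly, leaving the total below that of simple amides. For the form after the turn it pictured the pyridine ring able to flatten and make a weak contact from the hydrogen on C3 to O6, while the methyl pressed against the quinolone, and it thought the pyridine ring weakened the usual preference of anilides with a methyl on nitrogen, leaving that form only a little higher. At the saddle point it pictured the nitrogen lone pair leaving conjugation and N4 turning pyramidal, with C1-N4 stretching.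

The calculation opens on the geometry. Before the turn C5 stands on the side of O6, and after the turn C2 does. The torsion O6-C1-N4-C5 moves from about 10° before the turn to 104° at the transition state and to about 155° after the turn. The dihedral angle O6-C1-N4-C2 is about -160° before the turn, -97° at the saddle and about -15° after the turn. The group joined through C7-C1 turns as well, and the group joined through N4-C2 turns as well. At the transition state both groups on N4 lean away from O6, one on each face of the carbonyl plane. Before the turn C1-N4 is 1.36 Å, at the saddle point 1.41 Å, after the turn 1.36 Å. On the axis at the saddle point the forecaster offered 1.44 Å, which is 0.03 Å too long. Before the turn the total of the bond angles around N4 is 359°, at the saddle point about 355°, after the turn 359°. The departure from flat about N4-C2 is about 40° before the turn, about 10° at the saddle point and about 40° after the turn. The forecaster's picture of the pyridine ring flattening in the form after the turn did not hold. C1-O6 is 1.23 Å in the transition structure, against 1.24 Å before the turn and 1.24 Å after the turn. The potential stands in for ωB97M-V in def2-TZVPD.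

Now for the energies. Counting starts at the starting minimum, in gas-phase electronic energy, where nothing else is named. The turn takes a climb of 9.9 kcal/mol in electronic energy to the saddle point. The barrier belongs to one starting conformer. On the barrier in electronic energy the forecaster said 14.0 kcal/mol, which is 4.1 kcal/mol too high. Just one of the two paths over the top was followed. The path also carries a free energy barrier of 9.7 kcal/mol at 298 K (low modes treated after Grimme) and a return barrier of 8.6 kcal/mol in electronic energy. Counted from the start, the final form is 1.3 kcal/mol higher in electronic energy. The guess for the end minus the start in electronic energy, 1.5 kcal/mol, lay 0.2 kcal/mol too high. In free energy at 298 K the end lies at 1.7 kcal/mol against the start.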